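`CO[C:7]1=[CH:4][CH:1]=[CH:8]C1.N#C[CH:5]=[CH2:2]`

Study notes, one cycloaddition across five dienes. The one position that varies is the group on C7, and the groups tried there are methoxy, cyano, chloro, ethyl and methyl. The rest of the diene stays put: a five-membered carbon ring with double bonds C7-C4 and C1-C8, and one ring methylene between C7 and C8. The methoxy diene is `COC1=CC=CC1`, the cyano diene `N#CC1=CC=CC1`, the chloro diene `ClC1=CC=CC1`, the ethyl diene `CCC1=CC=CC1` and the methyl diene `CC1=CC=CC1`. The partner is `[CH2:2]=[CH:5]C#N` every time, with a carbon-carbon double bond between C5 and C2. C5 carries a cyano group and C2 is a methylene end.

Written out with labels, the methoxy case is `CO[C:7]1=[CH:4][CH:1]=[CH:8]C1.N#C[CH:5]=[CH2:2]>>CO[C@:7]12C[C@H:8]([CH:1]=[CH:4]1)[C@@H:5](C#N)[CH2:2]2`. The other four read the same way, with only the group on C7 swapped. Two new bonds form, C7-C2 and C8-C5, and no bond is lost outright. C7-C4 drops to a single bond, C1-C8 drops to a single bond, C2-C5 drops to a single bond, and C4-C1 rises to a double bond. The reacting atoms C7, C4, C1, C8, C5 and C2 form a ring of six atoms at the transition state. In the product, the old ring methylene bridges C7 and C8, and the double bond stands between C4 and C1.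

Where does the varied group sit relative to all this? Directly on a reacting atom. C7 is one end of the diene and takes up the new bond to C2, the methylene end of the partner. C8 is the other end, carries a hydrogen, and bonds to C5, the carbon with the partner's cyano group. In the new ring, C2 stands between C7 and C5. C7 carries no hydrogen in any of the five, and in the product it has four neighbours, none of them hydrogen.

Sorted by what is drawn, the five fall into three groups, by the atom that joins the group to C7. In the methoxy and chloro members that atom is a heteroatom: oxygen in one, chlorine in the other. The oxygen carries a methyl group in turn, and the chlorine ends there. In the ethyl and methyl members the joining atom is a saturated carbon, and the two differ by one carbon bonded to that atom and not to C7 itself. In the cyano member the joining atom is a carbon with a triple bond to nitrogen.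

Open questions: how high is each barrier, which other quantity changes from member to member along with it, and where do the two new bonds stand at the transition state? The two ends of the diene are unequal as drawn, with the group on C7 and a hydrogen on C8. Do the new bonds then have one distance at the transition state, or two?

Barriers are counted from the separated molecules; unless something else is named they are given in electronic energy, in the gas phase, at ωB97M-V/def2-TZVP//B3LYP-D3(BJ)/def2-SVP. In the calculation, the highest barrier in electronic energy above the separated molecules at ωB97M-V/def2-TZVP//B3LYP-D3(BJ)/def2-SVP in the gas phase in the series is 16.3 kcal/mol, for the cyano member. The methoxy diene comes in with a barrier for the methoxy member of 15.1 kcal/mol in electronic energy above the separated molecules at ωB97M-V/def2-TZVP//B3LYP-D3(BJ)/def2-SVP in the gas phase. Turning to the chloro and ethyl dienes, the barrier in electronic energy above the separated molecules at ωB97M-V/def2-TZVP//B3LYP-D3(BJ)/def2-SVP in the gas phase for the chloro member, 14.5 kcal/mol, and that for the ethyl member, 13.7 kcal/mol, are about the same. The methyl diene has a barrier for the methyl member of 13.7 kcal/mol in electronic energy above the separated molecules at ωB97M-V/def2-TZVP//B3LYP-D3(BJ)/def2-SVP in the gas phase. Over the five dienes there is a range of 2.6 kcal/mol between the lowest and the highest value of the barrier in electronic energy above the separated molecules at ωB97M-V/def2-TZVP//B3LYP-D3(BJ)/def2-SVP in the gas phase in the series.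

Now one other quantity at a time, beginning with the energy between the two sides of the reaction. In rising order of the reaction energy in electronic energy between the separate, relaxed molecules of the two sides at ωB97M-V/def2-TZVP//B3LYP-D3(BJ)/def2-SVP in the gas phase: the chloro member, -32.6 kcal/mol, and the ethyl member, -31.7 kcal/mol, and the methyl member, -31.7 kcal/mol, about the same; the methoxy member, -28.7 kcal/mol, and the cyano member, -28.1 kcal/mol, about the same. Does the reaction energy go along with the barrier here? Among the five members, in every pair that differs in both, the lower barrier in electronic energy above the separated molecules at ωB97M-V/def2-TZVP//B3LYP-D3(BJ)/def2-SVP in the gas phase goes with the lower reaction energy between the separate, relaxed molecules of the two sides; in one further pair the barrier differs though the reaction energy does not.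

Next, the bonds at the transition state. Bond orders are Wiberg bond orders in the IAO basis, at B3LYP-D3(BJ)/def2-SVP. How far have C7-C2 and C8-C5 come in the methoxy diene? C7-C2 stands at 43% of its change in bond order at the transition state of the methoxy member, and C8-C5 stands at 37% of its change in bond order. In the cyano diene, C7-C2 stands at 44% of its change in bond order at the transition state of the cyano member, and C8-C5 stands at 37% of its change in bond order. For the chloro diene, C7-C2 stands at 44% of its change in bond order at the transition state of the chloro member, and C8-C5 stands at 32% of its change in bond order.

Where on the path do the saddle points lie? The transition state of the cyano member is central, and the transition state of the methoxy member is early. For the remaining three dienes, the transition state of the chloro member is early, the transition state of the methyl member is early, and the transition state of the ethyl member is early.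

Now the distances. For C7-C2 the optimised structures have C7-C2 at 2.14 Å at the transition state of the cyano member, C7-C2 at 2.11 Å at the transition state of the chloro member and C7-C2 at 2.12 Å at the transition state of the methoxy member. The other new bond is C8-C5. In rising order of the length of C8-C5 at the transition state: the methoxy member, 2.26 Å, and the cyano member, 2.27 Å, about the same; the ethyl member, 2.34 Å, and the methyl member, 2.34 Å, and the chloro member, 2.35 Å, about the same. Does the C8-C5 distance at the transition state go along with the barrier? Among the five members, in every pair that differs in both, the lower barrier in electronic energy above the separated molecules at ωB97M-V/def2-TZVP//B3LYP-D3(BJ)/def2-SVP in the gas phase goes with the longer C8-C5 distance at the transition state; in one further pair the barrier differs though that distance does not.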